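Start with the drawing, and with what hangs on the reacting carbons: `c1coc(/[CH:9]=[CH:6]/[CH:2]=[CH2:7])c1.C/[CH:8]=[CH:1]\C=O>>C[C@H:8]1[C@@H:9](c2ccco2)[CH:6]=[CH:2][CH2:7][C@H:1]1C=O`. As drawn, from left to right, this step is a Diels-Alder reaction. To keep the two molecules apart, partner A is `[CH2:7]=[CH:2]/[CH:6]=[CH:9]/c1ccco1`, which bears C2, C6, C7 and C9, and partner B is `C/[CH:8]=[CH:1]\C=O`, which bears C1 and C8.

On partner A, the furan ring sits directly on C9, at one end of the four-carbon chain, while the other end, C7, is a plain methylene. On partner B, each alkene carbon carries one group: a methyl group on C8 and the formyl group on C1, drawn cis to each other. The furan ring and the formyl group come through to the product intact.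

Two bonds form, C7-C1 and C9-C8, and they close a six-membered ring. C1-C8, C7-C2 and C6-C9 each drop to a single bond, and C2-C6 rises to a double bond.

That leaves several questions for a chemist planning this step. Do the two new bonds close in one go, or is there an intermediate on the way? Which partner gives electrons? What does it cost to bend each partner into shape? How high is the climb, and where does the step end?

The transition state in the calculation is endo, with the formyl group s-cis to the C1-C8 double bond, and its reacting atoms form a ring of six atoms. The optimised structure has 2.24 Å for C7-C1 and 2.20 Å for C9-C8 at the transition state. The same two contacts end up as a C7-C1 distance of 1.53 Å at the product end of the path and a C9-C8 distance of 1.56 Å.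

How far have the bonds come at that point? Here bond orders are Wiberg bond orders in the IAO basis, at B3LYP-D3(BJ)/def2-SVP. For the new bonds, the bond order of C7-C1 at the transition state, 0.35, and that of C9-C8, 0.38, are about the same. On average the two forming bonds stand at 37% of their change in bond order at the transition state. Inside partner A, the structure shows a C2-C6 bond order of 1.45 and a C7-C2 bond order of 1.45.

Where does that put the transition state between reactants and product? This is an early transition state.

And the intermediate? The path has a single stage. Along the path C9-C8 and C7-C1 change together.

On the question of who gives electrons, the orbitals are the place to look: the gap from the HOMO of partner A to the LUMO of partner B at B3LYP-D3(BJ)/def2-SVP, 3.7 eV, is smaller than the gap from the HOMO of partner B to the LUMO of partner A at B3LYP-D3(BJ)/def2-SVP, 5.3 eV.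

Now the energies. Here the level is PBE0-D3(BJ)/def2-TZVP//B3LYP-D3(BJ)/def2-SVP in the gas phase, energies are told in electronic energy and a barrier is measured from the separated molecules, save where something else is named. For bending the two molecules into shape, the electronic distortion energy of partner B at B3LYP-D3(BJ)/def2-SVP in the gas phase, 11.4 kcal/mol, is smaller than that of partner A, 22.0 kcal/mol. Set against that cost is the attraction between the bent partners: the 22.0 kcal/mol of electronic energy to distort partner A, the 11.4 kcal/mol of electronic energy to distort partner B and the electronic interaction energy of -19.3 kcal/mol between them add up to the barrier of 14.1 kcal/mol in electronic energy above the separated molecules at B3LYP-D3(BJ)/def2-SVP in the gas phase.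

For the whole step, the calculation gives a barrier that comes to 14.4 kcal/mol above the separated molecules, in electronic energy at PBE0-D3(BJ)/def2-TZVP//B3LYP-D3(BJ)/def2-SVP in the gas phase.

At the end of the step stands the new ring, `C[C@@H]1[C@H](C=O)CC=C[C@@H]1c1ccco1`, with a reaction energy that comes to -40.3 kcal/mol between the separate, relaxed molecules of the two sides, in electronic energy at PBE0-D3(BJ)/def2-TZVP//B3LYP-D3(BJ)/def2-SVP in the gas phase.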